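In `C[CH:2]=[C:9]=O` a methyl group sits on C2, and C2 is doubly bonded to C9, which also carries a doubly bonded oxygen. In `CC[CH:4]=[O:5]` an ethyl group sits on C4, the carbonyl carbon, which is doubly bonded to O5. The product `CC[C@H:4]1[O:5][C:9](=O)[C@H:2]1C` is a four-membered lactone. Two bonds form, C2-C4 and C9-O5, while C2-C9 drops to a single bond and C4-O5 drops to a single bond.

The forecaster pictured a polar transition state in which C2 would attack C4 while O5 would approach C9. It judged that the methyl group would raise the nucleophilicity of that end a little. It expected the ethyl group to reduce the electrophilicity of C4 slightly. The forecaster reasoned that no Lewis acid or solvent would be present to stabilise the developing charge separation. It expected the weak activation of the aldehyde to offset the slightly richer ketene. For the reaction energy, the forecaster reasoned that two pi bonds would be traded for two sigma bonds, and that the cumulated carbonyl would become a normal ester carbonyl. It expected the four-membered ring to take back part of that gain, and it concluded that the reaction should still run clearly downhill.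

To attach energies to this step: unless something else is named, an energy here is an electronic energy at ωB97M-V/def2-TZVP on geometries from B3LYP-D3(BJ)/def2-SVP in the gas phase, and a barrier is counted from the separated molecules. The saddle point comes with a 23.8 kcal/mol barrier in electronic energy above the separated molecules at ωB97M-V/def2-TZVP//B3LYP-D3(BJ)/def2-SVP in the gas phase. The blind forecast of 31.0 kcal/mol for the barrier in electronic energy above the separated molecules at ωB97M-V/def2-TZVP//B3LYP-D3(BJ)/def2-SVP in the gas phase came out 7.2 kcal/mol too high. For the step as a whole, the calculation gives a reaction energy in electronic energy between the separate, relaxed molecules of the two sides at ωB97M-V/def2-TZVP//B3LYP-D3(BJ)/def2-SVP in the gas phase that comes to -33.6 kcal/mol. The blind forecast of -30.0 kcal/mol for the reaction energy in electronic energy between the separate, relaxed molecules of the two sides at ωB97M-V/def2-TZVP//B3LYP-D3(BJ)/def2-SVP in the gas phase came out 3.6 kcal/mol too high.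

The same saddle point can be counted from a second starting point. From there the climb comes out as a 26.3 kcal/mol barrier in electronic energy above the complex of the two partners at ωB97M-V/def2-TZVP//B3LYP-D3(BJ)/def2-SVP in the gas phase. Counted from the complex of the two partners the barrier in electronic energy at B3LYP-D3(BJ)/def2-SVP in the gas phase is 4.0 kcal/mol higher than counted from the separated molecules. Keep basis-set superposition in mind: with a double-zeta basis, partners that sit close use each other's basis functions, so the complex and the saddle point both come out a few kcal/mol too low relative to the separated molecules.

The method can be varied as well. Across the methods used here, the barrier in electronic energy above the separated molecules in the gas phase, always with the saddle point and the minima on both sides as optimised at B3LYP-D3(BJ)/def2-SVP, comes to 20.3 kcal/mol at B3LYP-D3(BJ)/def2-SVP, 24.7 kcal/mol at M06-2X/6-311+G(d,p), 24.7 kcal/mol at M06-2X/def2-TZVP, 23.7 kcal/mol at ωB97X-D/def2-SVP and 23.8 kcal/mol at ωB97M-V/def2-TZVP. Taken one at a time, in electronic energy in the gas phase, the change from B3LYP-D3(BJ)/def2-SVP to ωB97X-D/def2-SVP//B3LYP-D3(BJ)/def2-SVP raises the barrier, counted from the separated molecules, by 3.4 kcal/mol. In electronic energy in the gas phase, the change from B3LYP-D3(BJ)/def2-SVP to M06-2X/6-311+G(d,p)//B3LYP-D3(BJ)/def2-SVP raises the barrier, counted from the separated molecules, by 4.4 kcal/mol, and in electronic energy in the gas phase, the change from B3LYP-D3(BJ)/def2-SVP to M06-2X/def2-TZVP//B3LYP-D3(BJ)/def2-SVP raises the barrier, counted from the separated molecules, by 4.4 kcal/mol.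

Last come the solvent shifts. With the first solvent, going from the gas phase to a conductor-like polarizable continuum model of acetonitrile at B3LYP-D3(BJ)/def2-SVP, in electronic energy, moves the barrier, counted from the separated molecules, by 0.5 kcal/mol, which counts as about the same, and going from the gas phase to the SMD (solvation model based on density) continuum model of acetonitrile at B3LYP-D3(BJ)/def2-SVP, in electronic energy, moves the barrier, counted from the separated molecules, by 0.1 kcal/mol, which counts as about the same. With the second solvent, going from the gas phase to a conductor-like polarizable continuum model of toluene at B3LYP-D3(BJ)/def2-SVP, in electronic energy, moves the barrier, counted from the separated molecules, by 0.3 kcal/mol, which counts as about the same, and going from the gas phase to the SMD (solvation model based on density) continuum model of toluene at B3LYP-D3(BJ)/def2-SVP, in electronic energy, moves the barrier, counted from the separated molecules, by 0.3 kcal/mol, which counts as about the same.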